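`C[c:7]1nc[cH:3][n:8][n:6]1.COc1ccc([C:2]#[CH:9])cc1`

A methyl group on C7 and a para-methoxyphenyl group on C2 sit at the reacting atoms of this step: `C[c:7]1nc[cH:3][n:8][n:6]1.COc1ccc([C:2]#[CH:9])cc1>>COc1ccc(-[c:2]2[cH:3]cn[c:7](C)[cH:9]2)cc1.[N:8]#[N:6]`.

As drawn, from left to right, this step is a Diels-Alder reaction of a triazine or pyridazine with an alkyne in which dinitrogen leaves in the same kinetic step.

From the saddle point the path followed at this level leads down to the aromatic ring and dinitrogen and passes the bicyclic adduct's geometry without stopping at a minimum.

Which molecule carries the nitrogens? It is the triazine `C[c:7]1nc[cH:3][n:8][n:6]1`, a six-membered ring of three nitrogens and three carbons. N6 and N8 are bonded to each other and bear no substituent. C7 lies between N6 and the third ring nitrogen. C3 bears a hydrogen and lies between N8 and the one unlabelled ring carbon. C7 and C3 stand opposite each other across the ring.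

And the other molecule? It is the alkyne `COc1ccc([C:2]#[CH:9])cc1`, a benzene ring with a methoxy group para to the triple bond C9-C2. C2 is the ring-bound end of that triple bond, and C9 is the open end, with a hydrogen on it.

Which bonds change? Two bonds form, C7-C9 and C3-C2, each joining a triazine carbon to an alkyne carbon. Two bonds break, C7-N6 and N8-C3, and these cut the pair N6 and N8 out of the ring. N6-N8 rises to a triple bond in dinitrogen, `N#N`. C9-C2 drops from a triple bond to a bond of the new ring.

What is new in the product? In `COc1ccc(-[c:2]2[cH:3]cn[c:7](C)[cH:9]2)cc1` the new ring is a pyridine. C7 now bears the methyl group, C9 a hydrogen, C2 the methoxyphenyl group, and C3 a hydrogen.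

The class here is one where two molecules meet at the saddle point; the barriers stand above the separated molecules, and B3LYP-D3(BJ)/def2-SVP supplied energies, geometries and harmonic frequencies, for ideal gases at 298.15 K, 1 atm each. From electronic to Gibbs free energy a barrier adds three changes: zero-point energy, thermal enthalpy, and entropy times minus the temperature. +13.9 kcal/mol: that is the correction of this step, whose barrier is 20.2 kcal/mol in electronic energy and 34.1 kcal/mol in free energy. At the saddle point the two partners travel and tumble as one body; the free motion that is lost shows in the entropy term, +13.8 kcal/mol by itself. Four in five of 296 counted steps of the class show a correction from +12.9 kcal/mol to +15.4 kcal/mol, median +14.1 kcal/mol; this step's correction lies inside that range. With 14.1 kcal/mol added, the electronic barrier met the barrier in free energy within 1.3 kcal/mol in at least four of five counted steps; the same serves for a further step of the class. Here: 34.3 kcal/mol by the sum, 34.1 kcal/mol by the calculation: 0.2 kcal/mol apart, inside the margin.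

How often such an estimate holds was counted on some computed cases of the class; for further cases it may hold less often.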